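Let us put the reaction on the board: `CO[c:1]1o[cH:5][cH:9][cH:6]1.C1COC(C[CH:8]=[O:2])O1>>CO[C@:1]12O[C@H:5]([CH:9]=[CH:6]1)[C@H:8](CC1OCCO1)[O:2]2`. In the furan `CO[c:1]1[cH:6][cH:9][cH:5]o1` the methoxy group sits on C1, a reacting atom, and C5 carries a hydrogen. The ring oxygen stands between them. In the aldehyde `[O:2]=[CH:8]CC1OCCO1` the reacting atoms are C8 and O2, and C8 bears a hydrogen and a methylene. That methylene holds the 1,3-dioxolan-2-yl ring. Our second aldehyde, `[O:2]=[CH:8]CF`, has a fluorine on that carbon in place of the ring, and the furan stays as it is. So the change sits next to C8, on an atom that makes no new bond.

Two bonds form, C5-C8 and C1-O2. C8-O2 drops to a single bond, C5-C9 and C6-C1 drop to single bonds, and C9-C6 rises to a double bond.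

The forecaster reasoned that the fluorine would pull density through the bonds and make C8 a better acceptor for the furan. It expected the acetal oxygens to withdraw only weakly from the carbonyl at their distance. The forecaster expected the fluoro member to have the lower barrier, and it guessed a definite gap between the two.

Now for the energies: here the level is ωB97M-V/def2-TZVP//B3LYP-D3(BJ)/def2-SVP in the gas phase, energies are told in electronic energy and a barrier is measured from the separated molecules, save where something else is named. On the order of the two barriers, the blind forecast that the fluoro member would have the lower barrier holds: the barrier in electronic energy above the separated molecules at ωB97M-V/def2-TZVP//B3LYP-D3(BJ)/def2-SVP in the gas phase for the fluoro member, 10.9 kcal/mol, is lower than that for the 1,3-dioxolan-2-yl member, 14.7 kcal/mol. The blind forecast of 2.0 kcal/mol for the gap by which the fluoro member would lie below the other, both barriers taken in electronic energy above the separated molecules at ωB97M-V/def2-TZVP//B3LYP-D3(BJ)/def2-SVP in the gas phase, came out 1.8 kcal/mol too small, which counts as a hit. Read from one member to the other, the barrier in electronic energy above the separated molecules at ωB97M-V/def2-TZVP//B3LYP-D3(BJ)/def2-SVP in the gas phase of the 1,3-dioxolan-2-yl member lies 3.8 kcal/mol above that of the fluoro member.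

Next we go to the endo transition state of each member. The group hangs next to C8, and C8 is where C5-C8 forms. The bond to ask about now is C5-C8, and then C1-O2. By bond order is meant the Wiberg bond order in the IAO basis, at B3LYP-D3(BJ)/def2-SVP. We write the two forming bonds of both members side by side on the board: C5-C8 is further along than C1-O2 at the transition state of the fluoro member, and C5-C8 is further along than C1-O2 at the transition state of the 1,3-dioxolan-2-yl member. Set beside each other, the two members are about the same in the C5-C8 distance, the C1-O2 distance, the mean share of their change in bond order that the two forming bonds have made and the synchronicity, all at the transition state. As for the position along the path, the transition state is central in both members.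

At the end of the step, in the computed energies, the reaction energy in electronic energy between the separate, relaxed molecules of the two sides at ωB97M-V/def2-TZVP//B3LYP-D3(BJ)/def2-SVP in the gas phase for the 1,3-dioxolan-2-yl member, -7.0 kcal/mol, is higher than that for the fluoro member, -8.4 kcal/mol. We close with one more pair of barriers from the calculation: the barrier in electronic energy above the separated molecules at B3LYP-D3(BJ)/def2-SVP in the gas phase for the 1,3-dioxolan-2-yl member, 12.6 kcal/mol, is higher than that for the fluoro member, 8.0 kcal/mol.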